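Which bonds change in this amine oxide, and what can its barrier tell me about a further reaction of the same class?

Start with the groups at the reacting atoms in the drawing: `CC(C)C[C@@H:2]([CH:8]=[CH2:5])[N+:3](C)(C)[O-:4]>>CC(C)C/[CH:2]=[CH:8]\[CH2:5][O:4][N:3](C)C`. The step drawn here, read from left to right, is a [2,3]-Meisenheimer rearrangement of an allylic amine oxide.

Take the left-hand molecule atom by atom. C2 is a stereocentre with four different substituents: one hydrogen, an isobutyl group, the vinyl group and N3. The vinyl group consists of C8, which bears one hydrogen, and C5, a methylene end, joined by a double bond. N3 has four substituents of its own: C2, two methyl groups and O4. It carries a formal positive charge, and O4, bonded to N3 alone, carries a formal negative charge. The two charges stand on neighbouring atoms, and the molecule as a whole is neutral.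

Now read the right-hand side for what has changed. O4 and C5 are unconnected on the left and bonded on the right: C5-O4 forms. C2 and N3 are bonded on the left and unconnected on the right: C2-N3 breaks. In the carbon chain, C8-C2 rises to a double bond, and C5-C8 drops to a single bond. The link between nitrogen and oxygen stays in place throughout.

What is new in the product, `CC(C)C/[CH:2]=[CH:8]\[CH2:5][O:4][N:3](C)C`, is an open chain with oxygen between carbon and nitrogen. O4 now bears C5 and N3, and both of these heteroatoms are free of formal charge. C2 now bears one hydrogen and the isobutyl group, and it is a stereocentre no longer. The new double bond is drawn Z, with the isobutyl group and C5 on the same side.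

B3LYP-D3(BJ)/def2-SVP, gas phase, for energies, geometries and harmonic frequencies alike; in this class one molecule passes through the saddle point, and both barriers count from the reactant at its lowest located minimum. Vibrations keep half a quantum each even at absolute zero: the zero-point energy; its change on the way to the saddle point goes into the barrier. 13.2 kcal/mol in electronic energy, 12.0 kcal/mol with zero-point energy: a correction of -1.2 kcal/mol. Four in five of 33 counted reactions of the class show a correction from -1.7 kcal/mol to -0.9 kcal/mol, median -1.5 kcal/mol. Taking 1.5 kcal/mol off the electronic barrier of each of these reactions gave the one with zero-point energy to within 0.6 kcal/mol in at least four cases in five: the margin to keep. Here: 13.2 kcal/mol less 1.5 kcal/mol leaves 11.7 kcal/mol, against 12.0 kcal/mol computed: 0.3 kcal/mol apart, inside the margin. On the same geometries the more reliable ωB97M-V/def2-TZVP gives this step an electronic barrier of 24.5 kcal/mol.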